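`C[C@:9]1(c2ccc([N+](=O)[O-])cc2)[CH:4]=[CH:2][CH2:6]1`

The bonds to watch are C9-C6, C9-C4, C2-C6 and C4-C2, in `C[C@:9]1(c2ccc([N+](=O)[O-])cc2)[CH:4]=[CH:2][CH2:6]1>>C/[C:9](c1ccc([N+](=O)[O-])cc1)=[CH:4]/[CH:2]=[CH2:6]`. On the left stands a four-membered ring of four carbons: C9, C4, C2 and C6. C4 and C2 share the ring's double bond and carry one hydrogen each. C6 is the ring's methylene group, joined to C2 on one side and to C9 on the other. C9 is a quaternary stereocentre: it holds C4 and C6 in the ring, a methyl group, and a benzene ring with a nitro group para to the point of attachment. On the right the ring is gone, and the same four carbons form an open chain, C9, C4, C2, C6: a conjugated diene with a methylene end at C6.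

Four bonds change in all. C9-C6 breaks. C9-C4 rises to a double bond, C2-C6 rises to a double bond, and C4-C2 drops to a single bond. No new bond joins two atoms that were apart: the chain keeps its sequence of atoms, and one ring bond is simply lost. In arrow-pushing terms, the electron pair of C9-C6 moves into C9-C4, and the second electron pair of C4-C2 moves into C2-C6. C9 ends up with three neighbours, so the stereocentre drawn in the ring is gone from the product. The double bond at C9 is drawn with the methyl group trans to C2 and the aryl ring cis to it.

Anyone holding a bottle of this cyclobutene wants one thing from the calculation: how high is the pass between these two structures?

No structure was relaxed in a solvent: each number there rests on single points at the gas-phase geometries and is set against the gas phase; energies are electronic, at B3LYP-D3(BJ)/def2-SVP, the barrier counted from the minimum at the reactant end of the path; 0.5 kcal/mol or less counts as about the same.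

For the ring opening the calculation gives a barrier of 31.9 kcal/mol in the gas phase.

C6 ends as the methylene end of the diene, with C2 as its one carbon neighbour.

The conductor-like model lowers the barrier by 0.9 kcal/mol in acetonitrile and lowers it by 0.4 kcal/mol in toluene: the second counts as about the same as in the gas phase.

C4 and C2 keep their hydrogens throughout the step.

SMD lowers the barrier by 0.3 kcal/mol in acetonitrile and leaves it unchanged to the tenth of a kcal/mol in toluene: both count as about the same as in the gas phase.

The two continuum models part most for acetonitrile: SMD gives a barrier 0.6 kcal/mol higher than the conductor-like model.

By charge is meant the IAO charge.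

The labelled atoms are the four carbons of the drawn ring, C9, C4, C2 and C6, and the bonds that change at them are C9-C6, which breaks, C9-C4 and C2-C6, which each rise to a double bond, and C4-C2, which drops to a single bond.

At the transition state the labelled atoms bear about as much charge, signs aside, as at the reactant end of the path.

In every 100 steps computed alike whose labelled atoms bear about as much charge, signs aside, at the transition state, acetonitrile in the conductor-like model lowers the barrier in 55, raises it in 12 and leaves it about the same in 33: this step belongs to the 55 with the lower barrier; in SMD acetonitrile leaves this step's barrier about the same.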